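What happens to this ring closure when the fluorine on the aldehyde is replaced by a 3-furyl group?

Let us begin with the drawings, and take our time over them. The 3-furyl member is `C[C:3](=[CH2:5])[C:8](F)=[CH2:4].c1cc(C[CH:7]=[O:9])co1>>C[C:3]1=[C:8](F)[CH2:4][C@H:7](Cc2ccoc2)[O:9][CH2:5]1`, and the fluoro member is `C[C:3](=[CH2:5])[C:8](F)=[CH2:4].FC[CH:7]=[O:9]>>C[C:3]1=[C:8](F)[CH2:4][C@H:7](CF)[O:9][CH2:5]1`. Both start from the diene `[CH2:5]=[C:3](C)[C:8](=[CH2:4])F`. It carries a methyl group on C3 and a fluorine on C8, and its two methylene ends are C4 and C5. The aldehyde supplies C7 and O9.

Two bonds form, C4-C7 and C5-O9. Reading the drawn product, C7-O9 drops to a single bond, C3-C5 drops to a single bond, C4-C8 drops to a single bond, and C8-C3 rises to a double bond. The product holds a ring of six atoms.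

Now find the change. The diene is shared, and so is the aldehyde carbon C7. The difference lies on the methylene carbon attached to C7: in `[O:9]=[CH:7]CF` that carbon bears a fluorine, and in `[O:9]=[CH:7]Cc1ccoc1` it bears a 3-furyl ring. The varied group therefore sits on no atom that gains a bond. Its carbon stands next to C7, which does gain one.

That leaves several open questions. Does the barrier move, and in which direction? Does the bond at C7 look different at the transition state? Does the bond at O9, across the forming ring? Where does each member end?

Energies come in here, so we need their convention: unless the sentence names something else, read every energy as electronic energy at ωB97M-V/def2-TZVP on geometries from B3LYP-D3(BJ)/def2-SVP in the gas phase and every barrier as measured from the separated molecules. The members are compared by their exo transition states, and the endo ones are left out. In the calculation, going from the fluoro member to the 3-furyl member raises the barrier in electronic energy above the separated molecules at ωB97M-V/def2-TZVP//B3LYP-D3(BJ)/def2-SVP in the gas phase by 1.2 kcal/mol, from 23.1 kcal/mol to 24.3 kcal/mol.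

Now we can look at each transition state, one bond at a time. For the language of bond progress, bond orders are Wiberg bond orders in the IAO basis, at B3LYP-D3(BJ)/def2-SVP.

Begin with C4-C7, the bond that ends on C7, next to the varied group. Here the computed structures answer for several quantities at once: the two members are about the same in the C4-C7 distance, the mean share of their change in bond order that the two forming bonds have made and the synchronicity, all at the transition state.

Next comes C5-O9, at the other end of the forming ring. The optimised structures have a C5-O9 distance of 2.10 Å at the transition state of the 3-furyl member and a C5-O9 distance of 2.13 Å at the transition state of the fluoro member.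

Which of the two new bonds has come further in each member? Here, at the transition state of the 3-furyl member, C4-C7 is further along than C5-O9, and at the transition state of the fluoro member, C4-C7 is further along than C5-O9.

And where does the saddle point stand on the path from the reactants to the product? In the calculation, the transition state is central in both members.

Where does the step end? Among the computed energies, the reaction energy in electronic energy between the separate, relaxed molecules of the two sides at ωB97M-V/def2-TZVP//B3LYP-D3(BJ)/def2-SVP in the gas phase for the fluoro member, -30.3 kcal/mol, is lower than that for the 3-furyl member, -28.5 kcal/mol.

One last comparison lets you judge for yourself how far the effect hangs on the method: the barrier in electronic energy above the separated molecules at B3LYP-D3(BJ)/def2-SVP in the gas phase for the 3-furyl member, 18.7 kcal/mol, is higher than that for the fluoro member, 16.9 kcal/mol.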